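`COc1ccc([C:8]2=[CH:3][CH:7]=[CH:5][C@@H:1]2[SiH3:9])cc1`

Si9-C1 has to break, and a new bond to Si9 has to form. Those are the fixed demands. Where the new bond goes is the open matter.

I start from the structure: `COc1ccc([C:8]2=[CH:3][CH:7]=[CH:5][C@@H:1]2[SiH3:9])cc1`. The ring has five carbon atoms. Going round it, I read C1, C8, C3, C7, C5, and back to C1. C1 carries the silyl group and a hydrogen. C8 carries the methoxyphenyl group. The ring double bonds are C8-C3 and C7-C5. C1 has two ring neighbours, C5 and C8. Si9 can go to either one. That is the fork.

I take the route to C5 as path 1. Si9-C5 forms and Si9-C1 breaks. C1-C8 rises to a double bond, and so does C7-C3. C5-C7 drops to a single bond, and so does C3-C8. The whole step is `COc1ccc([C:8]2=[CH:3][CH:7]=[CH:5][C@@H:1]2[SiH3:9])cc1>>COc1ccc([C:8]2=[CH:1][C@@H:5]([SiH3:9])[CH:7]=[CH:3]2)cc1`. Its product is `COc1ccc([C:8]2=[CH:1][C@@H:5]([SiH3:9])[CH:7]=[CH:3]2)cc1`, with silyl and a hydrogen on C5 and the methoxyphenyl group on C8.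

The route to C8 is path 2. Si9-C8 forms and Si9-C1 breaks. C1-C5 rises to a double bond, and so does C3-C7. C8-C3 drops to a single bond, and so does C7-C5. The whole step is `COc1ccc([C:8]2=[CH:3][CH:7]=[CH:5][C@@H:1]2[SiH3:9])cc1>>COc1ccc([C@@:8]2([SiH3:9])[CH:3]=[CH:7][CH:5]=[CH:1]2)cc1`. Its product is `COc1ccc([C:8]2([SiH3:9])[CH:3]=[CH:7][CH:5]=[CH:1]2)cc1`, where C8 carries both silyl and the methoxyphenyl group.

Now I set the two lists side by side. Four changes are shared: Si9-C1, C3-C7, C5-C7 and C3-C8. Two differ: the atom that takes silicon, and the ring bond at C1 that gains double-bond character.

So the questions are plain. How far has each new bond come at its transition state? How high is each barrier? Which path does the calculation favour? How do the two products compare?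

I fix the scale for bond change now: bond orders are Wiberg bond orders in the IAO basis, at B3LYP-D3(BJ)/def2-SVP.

I go to path 1. In the optimised saddle point, Si9-C5 at the transition state of path 1, 2.13 Å, and Si9-C1, 2.15 Å, are about the same. Si9-C5 has covered 53% of the way to its product bond order at the transition state of path 1.

Now path 2, with the same questions. In its saddle point, Si9-C8 at the transition state of path 2, 2.16 Å, and Si9-C1, 2.18 Å, are about the same. Si9-C8 has covered 53% of the way to its product bond order at the transition state of path 2.

Where do the two saddle points stand between reactant and product? The transition state is central in both paths.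

And the breaking bond, path against path? The two paths are about the same in the Si9-C1 distance and the share of its change in bond order that Si9-C1 has made, all at the transition state.

That leaves the heights, and both paths start from one reactant. I fix the convention: energies are given in electronic energy at ωB97M-V/def2-TZVP//B3LYP-D3(BJ)/def2-SVP in the gas phase, unless something else is named, and a barrier is counted from the reactant at its lowest located minimum. Between the two saddle points, going from path 1 to path 2 raises the barrier in electronic energy above the reactant at its lowest located minimum at ωB97M-V/def2-TZVP//B3LYP-D3(BJ)/def2-SVP in the gas phase by 1.5 kcal/mol, from 12.9 kcal/mol to 14.4 kcal/mol.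

For the fork at C1, path 1 is favoured over path 2, of the paths computed.

Now the two products. One has its methoxyphenyl group on a ring double bond. The other has that group and silyl on one ring carbon. The reaction energy in electronic energy between the separate, relaxed molecules of the two sides at ωB97M-V/def2-TZVP//B3LYP-D3(BJ)/def2-SVP in the gas phase on path 2, 5.6 kcal/mol, is higher than that on path 1, 0.8 kcal/mol.

One further pair of barriers stands beside these. The barrier in electronic energy above the reactant at its lowest located minimum at B3LYP-D3(BJ)/def2-SVP in the gas phase on path 2, 17.1 kcal/mol, is higher than that on path 1, 15.0 kcal/mol.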